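`CN(C)C(=O)[C@H:4]1[CH2:6][C@@H:7]2[CH:9]=[CH:3][C@H:8]1[CH:10]=[CH:11]2`

The dimethylamide group sits by its carbonyl carbon on C4 of the reactant, and the step as drawn is `CN(C)C(=O)[C@H:4]1[CH2:6][C@@H:7]2[CH:9]=[CH:3][C@H:8]1[CH:10]=[CH:11]2>>CN(C)C(=O)[CH:4]=[CH2:6].[cH:7]1[cH:9][cH:3][cH:8][cH:10][cH:11]1`. The step drawn here, read from left to right, is a retro-Diels-Alder loss of an alkene from a bicyclooctadiene to an arene.

The reactant is a bicyclic hydrocarbon frame with that one amide substituent. Its two bridgehead carbons are C7 and C8, and each bears one hydrogen. Three bridges join them. One bridge runs through C9 and C3, which share a double bond. A second runs through C11 and C10, which also share a double bond. The third runs through C6 and C4 and has no double bond: C6 is a methylene carbon bonded to bridgehead C7, and C4 bears one hydrogen and the dimethylamide group and is bonded to bridgehead C8. The amide group therefore stands on a reacting atom, right next to a bridgehead. Its carbonyl oxygen, its nitrogen and the two methyl groups on that nitrogen stay outside the list of bonds that change. Taking the bridges in pairs, the drawn frame holds three six-membered rings, and the one made of the two unsaturated bridges and the bridgeheads is the ring that ends up as the arene.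

Two bonds break: C7-C6 and C8-C4. These are the two links between the saturated bridge and the bridgeheads. C4-C6, a single bond in the reactant, rises to a double bond. In the six-membered ring of C7, C9, C3, C8, C10 and C11, the bonds C7-C9, C7-C11, C3-C8 and C8-C10 gain double-bond character, while C9-C3 and C10-C11 give up double-bond character. What is new on the right-hand side is a benzene ring, with one hydrogen on each of its carbons, and a separate alkene whose terminal methylene is C6 and whose other carbon, C4, carries the dimethylamide group.

In this class one molecule passes through the saddle point; level, geometries and harmonic frequencies: B3LYP-D3(BJ)/def2-SVP; an ideal gas, 298.15 K, 1 atm; barriers count from the reactant at its lowest located minimum. Added here are the changes in zero-point energy and thermal enthalpy and the entropy term, which is minus the temperature times the change in entropy. A correction of -3.1 kcal/mol leads from 23.0 kcal/mol in electronic energy to 19.9 kcal/mol in free energy. The entropy term alone comes to -1.1 kcal/mol: a single molecule keeps its translation and nearly all its rotation on the way to the saddle point. Over 113 counted reactions of the class: a median of -3.0 kcal/mol, -3.4 kcal/mol to -2.7 kcal/mol for four in five; here it lies inside that range. A margin of 0.4 kcal/mol around the electronic barrier less 3.0 kcal/mol took in at least four in five of these reactions: keep it for a further reaction. 23.0 kcal/mol less 3.0 kcal/mol leaves 20.0 kcal/mol; computed: 19.9 kcal/mol; the gap, 0.1 kcal/mol, lies inside the margin. B3LYP-D3(BJ)/def2-SVP puts this step's electronic barrier too low: on the same geometries ωB97M-V/def2-TZVP gives 30.7 kcal/mol.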